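`O=[S@:5]1[CH2:4][C:2](F)=[CH:7][CH2:6][O:9]1`

Two bonds have to break: C4-S5 breaks, and C6-O9 breaks. No new bond forms between atoms that were unbonded. What else has to be known about the structures? The reactant `O=[S@:5]1[CH2:4][C:2](F)=[CH:7][CH2:6][O:9]1` is a ring of six atoms as drawn, in which S5 is joined to the methylene carbon C4 and to the ring oxygen O9, and O9 is joined to the methylene carbon C6. C2 carries the fluorine and is drawn with a double bond to C7. The products are `O=[S:5]=[O:9]` and `F[C:2](=[CH2:4])[CH:7]=[CH2:6]`. Reading the two sides against each other, C4-C2 rises to a double bond, C7-C6 rises to a double bond, O9-S5 rises to a double bond, and C2-C7 drops to a single bond. The whole change is written `O=[S@:5]1[CH2:4][C:2](F)=[CH:7][CH2:6][O:9]1>>O=[S:5]=[O:9].F[C:2](=[CH2:4])[CH:7]=[CH2:6]`.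

What does the saddle point look like? There the reacting atoms form a ring of six atoms, and its shape is exo.

A sceptic now asks what a barrier means before hearing any value. By which method were the saddle point and the minima located, in which medium, in which kind of energy, and counted from where? The convention is this: the level is B3LYP-D3(BJ)/def2-SVP in the gas phase and the energies are given in electronic energy, unless something else is named; a barrier is counted from the reactant at its lowest located minimum.

How high is the barrier for this step, and what does each of the other levels give on the same set of optimised structures? In answer, with the saddle point and the minima on both sides kept as optimised at B3LYP-D3(BJ)/def2-SVP, the barrier in electronic energy above the reactant at its lowest located minimum in the gas phase comes to 19.4 kcal/mol at B3LYP-D3(BJ)/def2-SVP, 19.6 kcal/mol at B3LYP/def2-SVP, 15.5 kcal/mol at B3LYP-D3(BJ)/def2-TZVP, 21.6 kcal/mol at PBE0-D3(BJ)/def2-TZVP and 23.7 kcal/mol at ωB97X-D/def2-TZVP.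

A barrier tells nothing about where the separated fragments end up. What is the energy of the two products against the ring? The geometry's own level yields a reaction energy of 12.8 kcal/mol in electronic energy between the separate, relaxed molecules of the two sides at B3LYP-D3(BJ)/def2-SVP in the gas phase. Leaving out the dispersion term, one finds a reaction energy of 6.6 kcal/mol in electronic energy between the separate, relaxed molecules of the two sides at B3LYP/def2-SVP//B3LYP-D3(BJ)/def2-SVP in the gas phase. Next comes a reaction energy of 3.4 kcal/mol in electronic energy between the separate, relaxed molecules of the two sides at B3LYP-D3(BJ)/def2-TZVP//B3LYP-D3(BJ)/def2-SVP in the gas phase. The fourth entry is a reaction energy of 12.2 kcal/mol in electronic energy between the separate, relaxed molecules of the two sides at PBE0-D3(BJ)/def2-TZVP//B3LYP-D3(BJ)/def2-SVP in the gas phase. The fifth is a reaction energy of 5.6 kcal/mol in electronic energy between the separate, relaxed molecules of the two sides at ωB97X-D/def2-TZVP//B3LYP-D3(BJ)/def2-SVP in the gas phase.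

Now the differences in the barrier, each taken against the level of the geometry. What does the dispersion term do here? As computed, at B3LYP-D3(BJ)/def2-SVP, in electronic energy, the D3(BJ) dispersion term moves the barrier, counted from the reactant at its lowest located minimum, by 0.2 kcal/mol, which counts as about the same. What comes of the single point in the other basis set? Here, in electronic energy in the gas phase, the change from B3LYP-D3(BJ)/def2-SVP to B3LYP-D3(BJ)/def2-TZVP//B3LYP-D3(BJ)/def2-SVP lowers the barrier, counted from the reactant at its lowest located minimum, by 3.9 kcal/mol. And the next level in the row? For it, in electronic energy in the gas phase, the change from B3LYP-D3(BJ)/def2-SVP to PBE0-D3(BJ)/def2-TZVP//B3LYP-D3(BJ)/def2-SVP raises the barrier, counted from the reactant at its lowest located minimum, by 2.2 kcal/mol. One level remains to be asked about, and there, in electronic energy in the gas phase, the change from B3LYP-D3(BJ)/def2-SVP to ωB97X-D/def2-TZVP//B3LYP-D3(BJ)/def2-SVP raises the barrier, counted from the reactant at its lowest located minimum, by 4.3 kcal/mol.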